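`C[B:8](C)[O:2][CH:6]=[CH2:3].c1coc(C[CH:7]=[O:9])n1>>C[B:8](C)[O:9][C@@H:7](Cc1ncco1)[CH2:3][CH:6]=[O:2]`

`C[B:8](C)[O:2][CH:6]=[CH2:3].c1cc(C[CH:7]=[O:9])co1>>C[B:8](C)[O:9][C@H:7](Cc1ccoc1)[CH2:3][CH:6]=[O:2]`

One class holds both reactions shown: taken from left to right as drawn, either one is an aldol addition of a boron enolate to an aldehyde over a ring of six in which boron passes from the enolate's oxygen to the aldehyde's.

The oxazol-2-yl member and the 3-furyl member share one left-hand molecule, the boron enolate, in which B8 carries O2, O2 is bonded to C6, and C6 is double-bonded to C3. The other molecule on the left-hand side of each is an aldehyde whose carbon C7 is double-bonded to O9 and bears a methylene carbon. The right-hand side of each is one molecule. It has two bonds that the left-hand side lacks: C3-C7, which joins the two molecules, and B8-O9. O2-B8 is gone. C3-C6 drops to a single bond, O9-C7 drops to a single bond, and C6-O2 rises to a double bond, which makes C6 an aldehyde carbon on the right-hand side. The changed group is the five-membered ring on the methylene carbon: in the oxazol-2-yl member it is bonded through the ring carbon between nitrogen and oxygen, and in the 3-furyl member through a ring carbon with one carbon between it and oxygen. On both sides of each reaction, that ring stands on no atom whose bonds change: the methylene carbon is next to C7, and the ring is two bonds from C7.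

A difference of 1.0 kcal/mol or less is too close to call; above that, the lower reaction energy is the more negative or less positive one; the structures of reactants and products were optimised once, in the gas phase, and both media use them; neither the kind of energy nor the level changes: each number is an electronic reaction energy at B3LYP-D3(BJ)/def2-SVP; right-hand side less left-hand side, taken between the separate, relaxed molecules of the two sides: that is either member's reaction energy.

The oxazol-2-yl member has a reaction energy of -30.8 kcal/mol in the gas phase, the 3-furyl member one of -30.5 kcal/mol; neither is named as the lower, since 0.3 kcal/mol is too close to call.

In a conductor-like polarizable continuum model of acetonitrile the oxazol-2-yl member shows a reaction energy of -28.1 kcal/mol, the 3-furyl member one of -29.7 kcal/mol; the 3-furyl member's reaction energy is the lower of the two, by 1.6 kcal/mol.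

The 3-furyl member's reaction energy less the oxazol-2-yl member's equals the energy of an exchange on paper, in which the 3-furyl member's reaction runs forwards and the oxazol-2-yl member's backwards.

The shifts from the gas phase to the conductor-like model of acetonitrile are +2.7 kcal/mol (the oxazol-2-yl member) and +0.8 kcal/mol (the 3-furyl member); that takes the difference from +0.3 kcal/mol to -1.6 kcal/mol: a change of 1.9 kcal/mol.

Within the class (43 counted pairs from 38 reactions), signs aside, the median is 0.8 kcal/mol for a reaction energy's shift and 0.5 kcal/mol for a difference's change, and 1.0 kcal/mol bounds the change in eight pairs out of ten; ranking is possible in the gas phase for 29 pairs: in the conductor-like model of acetonitrile the ranking comes out the same in 27, opposite in none, too close to call in 2; the pairs counted for the class include this pair.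

In the case of one more pair from this class, estimate the difference in the conductor-like model of acetonitrile by the one in the gas phase; eight times out of ten the two lie within 1.0 kcal/mol; in 27 of the 29 ranked pairs the lower member stays the same; for a single reaction energy the median shift is 0.8 kcal/mol: above a difference's 0.5 kcal/mol, yet under twice that; what is measured is the change of medium, not the error of the continuum model.

Held against that rule, this pair's difference changes by 1.9 kcal/mol, outside the rule's 1.0 kcal/mol; in the gas phase no lower member can be named, while in the conductor-like model of acetonitrile the 3-furyl member lies lower.

How often such an estimate holds was counted on some computed cases of the class; for further cases it may hold less often.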